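One group is all that separates the two reactions: `Cl[c:7]1[cH:1][cH:6][cH:3]o1` carries a chloro group on C7, and `CCc1ccco1` carries an ethyl group on the same atom. In both reactions the partner is `[CH2:5]=[C:2](C#N)C#N`, with a methylene end at C5 and two cyano groups on C2.

What do the structures say must happen? C7-C5 forms and C3-C2 forms, in the same step. C1-C6 rises to a double bond, while C7-C1, C6-C3 and C5-C2 each drop to a single bond. In the product, the ring oxygen bridges C7 and C3. The varied group therefore stands directly on an atom that gains a bond, and C3, the carbon on the other side of the ring oxygen, carries a hydrogen in both members.

A careful reader needs three things from the calculation. What does a change on C7 do to the barrier? Does it reach the new bond at C7, the new bond at C3, or both? Does it touch the energy of the step as a whole?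

The barrier needs a convention before it can be stated: energies are given in electronic energy at ωB97M-V/def2-TZVP//B3LYP-D3(BJ)/def2-SVP in the gas phase, unless something else is named, and a barrier is counted from the separated molecules. On that footing, the calculation finds that going from the ethyl member to the chloro member raises the barrier in electronic energy above the separated molecules at ωB97M-V/def2-TZVP//B3LYP-D3(BJ)/def2-SVP in the gas phase by 2.5 kcal/mol, from 10.7 kcal/mol to 13.2 kcal/mol.

That is one number for each member, and the transition state behind it has to be examined bond by bond. A measure is needed for this: the bond orders are of Wiberg's kind, in the IAO basis, at B3LYP-D3(BJ)/def2-SVP. In both members the reacting atoms form a ring of six atoms at the transition state.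

The bond at the varied atom is C7-C5, and its partner in the comparison is C3-C2. How long is each at the saddle point? In the optimised structures, C7-C5 at the transition state of the chloro member, 1.88 Å, is shorter than C3-C2, 2.55 Å, and C7-C5 at the transition state of the ethyl member, 1.85 Å, is shorter than C3-C2, 2.57 Å.

A distance is only one measure, so what does the progress of each bond show? C7-C5 is further along than C3-C2 at the transition state of the chloro member, and C7-C5 is further along than C3-C2 at the transition state of the ethyl member.

Now the two members can be set side by side: the two members are about the same in the C7-C5 distance, the C3-C2 distance, the mean share of their change in bond order that the two forming bonds have made and the synchronicity, all at the transition state. Where on the path does the saddle point stand? Here, the transition state is central in both members.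

Where does the step end? For the two bridged products, the reaction energy in electronic energy between the separate, relaxed molecules of the two sides at ωB97M-V/def2-TZVP//B3LYP-D3(BJ)/def2-SVP in the gas phase for the ethyl member, -15.1 kcal/mol, and that for the chloro member, -15.5 kcal/mol, are about the same.

One question remains for a sceptic: does the order of the two barriers hang on the method? For the geometry's own method, the barrier in electronic energy above the separated molecules at B3LYP-D3(BJ)/def2-SVP in the gas phase for the chloro member, 8.7 kcal/mol, is higher than that for the ethyl member, 6.6 kcal/mol.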